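I read the drawing before anything else. `c1(nc2c(nc[n:6]c2n1[C@@H]1O[C@@H]([C@H]([C@H]1O)O)CO)N)C.C[CH2:3][Br:5]>>[C@H]1(O[C@H](CO)[C@H]([C@H]1O)O)n1c2c(nc1C)c(N)nc[n+:6]2[CH2:3]C.[Br-:5]` The substrate has a fused pair of rings, one of six atoms and one of five. The five-atom ring bears a methyl group, the six-atom ring bears an amino group, and a nitrogen of the five-atom ring holds a further ring with one oxygen in it. N6 is a ring nitrogen with two carbon neighbours and no substituent. One neighbour carries a hydrogen; the other is a fusion carbon, bonded to the nitrogen that holds the oxygen ring. In the bromoethane, C3 is a methylene carbon with a methyl group and Br5 on it. N6-C3 forms. C3-Br5 breaks. In the products N6 carries a formal positive charge and Br5 stands alone as bromide.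

In kind, the step is an SN2 attack on an alkyl halide by the ring nitrogen of a pyridine-type heteroarene.

What is the barrier? What happens to that number when I change the kind of energy? From where do I count it?

I fix the terms now: numbers mean gas-phase electronic energy, counted from the separate molecules, save where noted. Both geometries and energies were produced by OrbMol v2 (a neural network potential).

I take the bare electronic energy. For this step the computation gives a barrier that comes to 28.6 kcal/mol in electronic energy above the separated molecules. The path began from a single starting conformer.

In the treatment of low modes after Grimme, the entropy of each vibration lies between that of a harmonic oscillator and that of a free rotor, the softer the vibration the closer to the rotor, while zero-point energy and enthalpy stay harmonic. On that footing I write down a barrier that comes to 41.9 kcal/mol in free energy (low modes treated after Grimme, 298 K, 1 atm) above the separate molecules. The barrier counted from the separated molecules rises by 13.3 kcal/mol once free energy takes the place of electronic energy.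

Now the zero of the count. I go back to electronic energy and note a barrier that comes to 29.1 kcal/mol in electronic energy above the complex of both partners. The barrier in electronic energy counted from the complex of the two partners and that counted from the separate molecules lie 0.5 kcal/mol apart, which counts as about the same. In free energy I note a barrier that comes to 30.5 kcal/mol in free energy above the partners' complex. The potential was trained to match ωB97M-V/def2-TZVPD.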